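Start with the drawings. In the 3-cyanophenyl member, `CN=[C:2]=[N:1]C.N#Cc1cccc([C:7](=[O:10])[OH:4])c1>>C/N=[C:2](/[NH:1]C)[O:10][C:7](c1cccc(C#N)c1)=[O:4]`, the partner `CN=C=NC` has a methyl group on each nitrogen, and the acid `N#Cc1cccc([C:7](=[O:10])[OH:4])c1` carries its aromatic ring on C7, the carbon of the acid group. The pentafluorophenyl member, `C[N:1]=[C:2]=[N:8]C.Fc1c(F)c(F)c([C:7](=[O:10])[OH:4])c(F)c1F>>C[NH:1]/[C:2](=[N:8]/C)[O:10][C:7](c1c(F)c(F)c(F)c(F)c1F)=[O:4]`, has the same methyl groups and the same acid group, with `[O:10]=[C:7]([OH:4])c1c(F)c(F)c(F)c(F)c1F` as the acid. The one thing changed is the ring on C7. In the pentafluorophenyl ring, two fluorines stand on the ring carbons beside the one that bears C7. In the 3-cyanophenyl ring those two carbons carry hydrogen, and the cyano group sits on the ring carbon beyond one of them.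

Now read the bonds as drawn. The N1-H4 bond forms, the C2-O10 bond forms, and the O4-H4 bond breaks. N1-C2 drops to a single bond, and the other nitrogen keeps its double bond to C2. C7 keeps its partners: C7-O4 rises to a double bond and O10-C7 drops to a single bond. The changed ring is thus bonded to an atom that gains and loses no partner, and the neighbours of that atom, O4 and O10, are the oxygens that lose and gain a bond.

What does the swap of rings do to the barrier? What does it do to the three bonds at the transition state, and to the energy of the whole step?

What follows is electronic energy at ωB97M-V/def2-TZVP on geometries from B3LYP-D3(BJ)/def2-SVP in the gas phase wherever nothing else is named, with each barrier counted from the separated molecules. From the 3-cyanophenyl member to the pentafluorophenyl member the barrier in electronic energy above the separated molecules at ωB97M-V/def2-TZVP//B3LYP-D3(BJ)/def2-SVP in the gas phase goes down by 1.8 kcal/mol, from 3.8 kcal/mol to 2.0 kcal/mol.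

Now the transition states, one bond at a time. By bond order is meant the Wiberg bond order in the IAO basis, at B3LYP-D3(BJ)/def2-SVP. O4 is a neighbour of C7, and O4-H4 is the bond to ask about now, beside N1-H4, the other bond to the travelling hydrogen. How do those two stand? O4-H4 and N1-H4 are about equally far along at the transition state of the 3-cyanophenyl member, and O4-H4 and N1-H4 are about equally far along at the transition state of the pentafluorophenyl member.

Then comes O10, the other oxygen on C7. Where does C2-O10 stand against the two bonds to H4? At the transition state of the 3-cyanophenyl member, C2-O10 is less advanced than O4-H4, and at the transition state of the 3-cyanophenyl member, C2-O10 is less advanced than N1-H4. For the other ring, at the transition state of the pentafluorophenyl member, O4-H4 is further along than C2-O10, and at the transition state of the pentafluorophenyl member, C2-O10 is less advanced than N1-H4.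

Set the two structures side by side: the two members are about the same in the N1-H4 distance, the C2-O10 distance, the O4-H4 distance, the share of its change in bond order that N1-H4 has made, the share of its change in bond order that C2-O10 has made and the share of its change in bond order that O4-H4 has made, all at the transition state. As for the place along the path, the transition state is central in both members.

Where does the step end? The reaction energy in electronic energy between the separate, relaxed molecules of the two sides at ωB97M-V/def2-TZVP//B3LYP-D3(BJ)/def2-SVP in the gas phase for the 3-cyanophenyl member, -18.5 kcal/mol, and that for the pentafluorophenyl member, -18.8 kcal/mol, are about the same.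

One more look at the barriers, with the method used for the geometries. The barrier in electronic energy above the separated molecules at B3LYP-D3(BJ)/def2-SVP in the gas phase for the 3-cyanophenyl member, -1.7 kcal/mol, is higher than that for the pentafluorophenyl member, -2.9 kcal/mol.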